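Which bonds have to be made and which broken? Read them off the step as drawn: `FC(F)(F)c1ccc2c(NC(=O)[C@]2(c2c(OC[CH:3]=[CH2:7])[c:5]c(N)c(c2)Cl)O)c1>>c1(c2[c:5](c(N)c(Cl)c1)[C@@H:3]([CH2:7])CO2)[C@@]1(C(Nc2cc(ccc21)C(F)(F)F)=O)O`. The change drawn is an attack of an aryl radical on an allyl group that makes a five-membered ring. You need one new bond, C3-C5, and nothing breaks outright. What about C7-C3? It is a double bond in the reactant, and in the product it becomes a single bond.

Now look at the neighbours. C5 is the ring carbon with the open valence, and it stands between the carbon bearing the amino group and the carbon bearing the oxygen of the allyl group. C3 is the inner alkene carbon, joined to the methylene group on that oxygen, and C7 is the outer one. In the product, C7 is a methylene end carrying the unpaired electron. Further round the aromatic ring you find a chlorine atom and the carbon of a lactam ring that bears a hydroxy group.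

That leaves two questions for you. How close are C3 and C5 in the transition structure? And how far has C7-C3 stretched there? The transition state has C3-C5 at 2.34 Å at the saddle point, with C7-C3 at 1.34 Å in the transition structure. Beside that stands C7-C3 at 1.32 Å at the path's start. The calculation also has a C3-C5 distance of 1.52 Å at the product end of the path, and C7-C3 at 1.48 Å at the path's end.

How high is the barrier to this closure? For the energies, barriers count from the minimum at the start of the path, as gas-phase electronic energy. The structures and energies were computed with OrbMol v2 (a neural network potential). The computation shows a 2.5 kcal/mol barrier. And where does the step finish? It comes out with a -34.8 kcal/mol reaction energy, between the minima at either end. The path began from one starting conformer. The potential was built to copy ωB97M-V with def2-TZVPD.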